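The forecaster had the drawn structures, the list of bonds that change, and the boat shape of the six-atom ring of reacting atoms. It had no energy, no length and no bond order from any calculation.

The starting material is `C[N:3]([CH2:1][CH:5]=[CH2:6])[C:9](c1ccccn1)=[CH2:7]`. N3 carries a methyl group, an allyl group that runs C1, C5, C6, and a vinyl carbon C9 that bears the pyridyl ring and the methylene end C7. The product is `C/[N:3]=[C:9](/c1ccccn1)[CH2:7][CH2:6][CH:5]=[CH2:1]`. Reading one drawing against the other, N3-C1 breaks and C7-C6 forms. C9-N3 rises to a double bond and C1-C5 rises to a double bond. C7-C9 drops to a single bond and C5-C6 drops to a single bond. The allyl group leaves nitrogen and arrives, turned end for end, on the carbon that used to be the methylene end.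

The forecaster reasoned that all six atoms would reorganise in one cyclic transition state. It thought the lone pair on nitrogen should make C7 a good partner for C6. It argued that the pyridyl ring would come into conjugation with the new carbon-nitrogen double bond, and that part of this gain should already be felt at the transition state and bring the barrier down. The forecaster expected the boat arrangement to cost something against a chair. Its barrier was guessed by setting an ordinary value for this kind of shift against those two effects. On the geometry, the forecaster expected the bond from nitrogen to be stretched a good way, and it expected the new carbon-carbon contact to be the longer of the two. The forecaster judged that a pericyclic shift of this kind should have a central transition state.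

Now to the optimised saddle point, starting with the bond that has to be made. The calculation finds C7-C6 at 2.37 Å at the transition state, on its way to C7-C6 at 1.55 Å at the product end of the path. The blind forecast of 2.25 Å for C7-C6 at the transition state is 0.12 Å shorter than the calculated value and counts as a hit. The bond that has to go starts as N3-C1 at 1.46 Å at the reactant end of the path. In the boat-shaped ring it appears as N3-C1 at 2.13 Å at the transition state. On this second distance, the forecast of 2.05 Å for N3-C1 is 0.08 Å shorter than the calculated value and counts as a hit.

Lengths alone do not say how much bonding is left or already there. For that one needs bond orders, and a word on what they mean: charges are IAO charges and bond orders are Wiberg bond orders in the IAO basis, at B3LYP-D3(BJ)/def2-SVP. The two bonds at the ends of the ring come out as C7-C6 with a bond order of 0.32 at the transition state and N3-C1 with a bond order of 0.40. The four bonds along the sides of the ring are C9-N3 with a bond order of 1.39, C1-C5 with a bond order of 1.43 and C7-C9 with a bond order of 1.46, with C5-C6 with a bond order of 1.53. Counted as progress, C7-C6 has covered 32% of the way to its product bond order, and N3-C1 has covered 59% of the way to its product bond order. As for the sequence, along the path N3-C1 changes before C7-C6, and the path has a single stage. Where does that place the saddle point between the two ends? On average the two forming and breaking bonds stand at 46% of their change in bond order at the transition state. The blind forecast that the transition state would be central holds: the transition state is central.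

What remains is the question a synthetic chemist asks of any rearrangement: what it takes to get over the top, and what is gained on the other side. The convention comes before the energies: the level is ωB97M-V/def2-TZVP//B3LYP-D3(BJ)/def2-SVP in the gas phase and the energies are given in free energy (low modes after Grimme, 1 atm), unless something else is named; a barrier is counted from the minimum at the reactant end of the path. Across the whole step the computed result is a reaction energy of -11.3 kcal/mol in free energy (low modes after Grimme, 1 atm) between the minima at the two ends of the path at ωB97M-V/def2-TZVP//B3LYP-D3(BJ)/def2-SVP in the gas phase. The climb through the boat is a barrier in free energy (low modes after Grimme, 1 atm) above the minimum at the reactant end of the path at ωB97M-V/def2-TZVP//B3LYP-D3(BJ)/def2-SVP in the gas phase that comes to 41.2 kcal/mol. Set against that figure, the blind forecast of 32.0 kcal/mol for the barrier in free energy (low modes after Grimme, 1 atm) above the minimum at the reactant end of the path at ωB97M-V/def2-TZVP//B3LYP-D3(BJ)/def2-SVP in the gas phase lies 9.2 kcal/mol under the calculated value.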